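`[BH3-:3][NH3+:8].c1ccc(/[CH:9]=[N:7]/c2ncco2)cc1>>[BH2:3][NH2:8].c1ccc([CH2:9][NH:7]c2ncco2)cc1`

`[BH3-:3][NH3+:8].FC(F)(F)/[N:7]=[CH:9]/c1ccccc1>>[BH2:3][NH2:8].FC(F)(F)[NH:7][CH2:9]c1ccccc1`

As drawn, from left to right, either reaction is a transfer of two hydrogens from an amine borane to an imine.

The amine borane is the same molecule in the oxazol-2-yl member and the trifluoromethyl member: a boron, B3, bonded to a nitrogen, N8, with three hydrogens on each. The two hydrogens that take part are H3 on B3 and H8 on N8. The imine carbon is also the same in both: C9 carries one hydrogen and a phenyl ring, and it is double-bonded to N7.

In both reactions, two bonds form, H3-C9 and H8-N7, and two bonds break, B3-H3 and H8-N8. The C9-N7 double bond drops to a single bond.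

The one group that is changed stands directly on N7, a reacting atom that takes on the new bond to the former H8 and is bonded to C9. In the oxazol-2-yl member, this group is a five-membered ring of three carbons, one oxygen and one nitrogen, joined to N7 through the ring carbon between the ring oxygen and the ring nitrogen. In the trifluoromethyl member, it is a single carbon bearing three fluorines.

Each reaction gives two products. The imine ends up reduced to a secondary amine, in which C9 is a methylene carrying the phenyl ring and N7 carries the former H8 and the changed group. The other product is the same in both: B3 and N8 are still bonded, with two hydrogens left on each.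

Both levels are asked on one set of geometries, optimised at B3LYP-D3(BJ)/def2-SVP; the zero of both barriers is the separated molecules; all barriers here are electronic energies in the gas phase; gaps of 1.0 kcal/mol or less are left uncalled.

At M06-2X/def2-TZVP, the oxazol-2-yl member has a barrier of 7.8 kcal/mol and the trifluoromethyl member one of 6.2 kcal/mol; the trifluoromethyl member's is the lower by 1.6 kcal/mol.

At ωB97M-V/def2-TZVP the barrier is 8.6 kcal/mol for the oxazol-2-yl member and 7.7 kcal/mol for the trifluoromethyl member: the two lie 0.9 kcal/mol apart, too close to call.

Between M06-2X/def2-TZVP and ωB97M-V/def2-TZVP the two barriers move by +0.8 kcal/mol (the oxazol-2-yl member) and +1.5 kcal/mol (the trifluoromethyl member); taken as the trifluoromethyl member's barrier less the oxazol-2-yl member's, the gap is -1.6 kcal/mol at M06-2X/def2-TZVP and -0.9 kcal/mol at ωB97M-V/def2-TZVP, a move of 0.7 kcal/mol.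

For the 148 pairs counted in this class, which 122 reactions make up, a single barrier moves by a median of 1.8 kcal/mol, the gap of a pair by a median of 0.3 kcal/mol, signs left aside; eight of ten gaps keep within 0.6 kcal/mol; among the 90 pairs with a called gap at M06-2X/def2-TZVP the order is the same at ωB97M-V/def2-TZVP for 80, the other way round for none and too close to call for 10; this pair is among those counted.

Where a further pair of the class comes in, the gap at ωB97M-V/def2-TZVP is usually found within 0.6 kcal/mol of the gap at M06-2X/def2-TZVP; against a gap's 0.3 kcal/mol, a barrier's own median move is 1.8 kcal/mol: twice as much or more; what is counted is how the change of level carries through a pair, not the error of either level.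

For this pair the gap's move is 0.7 kcal/mol: beyond the 0.6 kcal/mol of eight in ten; the pair's order, called at M06-2X/def2-TZVP, comes too close to call at ωB97M-V/def2-TZVP.

How often such an estimate holds was counted on some computed cases of the class; for further cases it may hold less often.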